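The fluoro member: `O=[C:2]=[CH:8]F.COC(=O)OC[CH:4]=[O:6]>>COC(=O)OC[C@@H:4]1[C@H:8](F)[C:2](=O)[O:6]1`. The methyl member: `C[CH:8]=[C:2]=O.COC(=O)OC[CH:4]=[O:6]>>COC(=O)OC[C@@H:4]1[C@H:8](C)[C:2](=O)[O:6]1`. The pair shown is made of two reactions of a single class: from left to right as drawn, a [2+2] cycloaddition of a ketene with a carbonyl compound to a beta-lactone each time.

One group separates the two structures: C8 bears a fluorine atom in the fluoro member and a methyl group in the methyl member. On the left-hand side of each reaction stand two molecules: a ketene, with C8 doubly bonded to C2, and one and the same aldehyde, whose carbonyl group is made up of C4 and O6 and whose C4 bears a methylene group carrying a carbonate ester. On the right-hand side stands one molecule, a beta-lactone with a four-membered ring. The ring atoms are C4, C8, C2 and O6, with O6 joined to both C2 and C4. The right-hand side has two bonds that the left-hand side has not: C8-C4 forms and C2-O6 forms. C8-C2 drops to a single bond, and C4-O6 drops to a single bond. The changed group stands directly on C8 on both sides, and C8 is an atom whose bonds change. On the left-hand side, C8 is the terminal carbon of the ketene, and C4 and O6 lie in the other molecule. On the right-hand side, C8 is a ring carbon with C2 and C4 as neighbours, and O6 lies across the ring from it.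

Neither the kind of energy nor the level changes: each number is an electronic reaction energy at B3LYP-D3(BJ)/def2-SVP; for both members the reaction energy is taken between the separate, relaxed molecules of the two sides, right-hand side less left-hand side; which member has the lower, that is the more negative, reaction energy is said only for differences above 1.0 kcal/mol; the same structures, those optimised in the gas phase, are used in both media. The reaction energies in the gas phase are -44.8 kcal/mol (the fluoro member) and -35.1 kcal/mol (the methyl member); the two differ by 9.7 kcal/mol, with the fluoro member the lower. In a conductor-like polarizable continuum model of toluene the fluoro member shows a reaction energy of -44.6 kcal/mol, the methyl member one of -35.0 kcal/mol; the fluoro member's reaction energy is the lower of the two, by 9.6 kcal/mol. The difference, the methyl member's reaction energy less the fluoro member's, is what a formal exchange would cost or give: the methyl member's reaction forwards together with the fluoro member's backwards. From the gas phase to the conductor-like model of toluene, +0.2 kcal/mol is the shift of the fluoro member's reaction energy and +0.1 kcal/mol that of the methyl member's; that takes the difference from +9.7 kcal/mol to +9.6 kcal/mol: a change of 0.1 kcal/mol. For 461 pairs from 357 reactions of the class, 0.2 kcal/mol is the median size of a difference's change, 0.2 kcal/mol that of a reaction energy's shift; in eight pairs out of ten the change is 0.4 kcal/mol or less; of 393 pairs with a lower member in the gas phase, that member is still the lower in the conductor-like model of toluene in 387, the other one in none, and the call is too close in 6; that count includes this pair. For one more pair from the class, the difference in the gas phase serves as the estimate in the conductor-like model of toluene, to within 0.4 kcal/mol eight times out of ten; of the 393 ranked pairs the ranking survives in 387; in this class one reaction energy alone shifts no more than a difference changes: 0.2 kcal/mol against 0.2 kcal/mol in the median; whether the continuum model is right in itself, these counts do not say. The rule, applied to this pair, misses by 0.1 kcal/mol, within the 0.4 kcal/mol allowed; the fluoro member stays the lower member, in the gas phase and in the conductor-like model of toluene.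

How often such an estimate holds was counted on some computed cases of the class; for further cases it may hold less often.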